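`c1cc(-c2ccoc2)[n:8][c:9]([N:3]=[N+:7]=[N-:4])c1>>c1cc(-c2ccoc2)[n:8]2[n:4][n:7][n:3][c:9]2c1`

`COc1cccc(-c2ccc[c:9]([N:3]=[N+:7]=[N-:4])[n:8]2)c1>>COc1cccc(-c2ccc[c:9]3[n:3][n:7][n:4][n:8]23)c1`

The two reactions drawn here belong to one class: read from left to right, each is an azide-tetrazole ring closure.

Common to both reactions is a pyridine ring that carries an azide group on C9, the carbon bonded to the ring nitrogen N8. The azide chain runs from N3, attached to C9, through the central atom N7 to the terminal atom N4. Each reactant is a neutral molecule in which N7 bears a formal positive charge and N4 a formal negative charge. In both reactions N4 bonds to the ring nitrogen N8: N8-N4 is the one new bond, and no bond breaks as drawn. C9-N3 gains double-bond character. The new ring has five members: N8, N4, N7, N3 and C9. The one group that is changed stands on the ring carbon on the other side of N8 from C9, next to an atom that gains a bond and outside the new ring. In the 3-furyl member this group is a furan ring, joined through a carbon that is not bonded to the furan oxygen. In the 3-methoxyphenyl member it is a benzene ring with a methoxy group meta to the bond between the two rings. Each product is a fused bicyclic tetrazole: the five-membered tetrazole ring shares the N8-C9 bond with the six-membered ring, and the changed group remains on the carbon next to N8.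

All barriers here are electronic energies in the gas phase; a gap is called only where it is larger than 1.0 kcal/mol; no structure is optimised anew for either level: the geometries are those of B3LYP-D3(BJ)/def2-SVP; the zero of both barriers is the reactant at its lowest located minimum.

At B3LYP/def2-SVP the barrier is 20.7 kcal/mol for the 3-furyl member and 22.3 kcal/mol for the 3-methoxyphenyl member: the two lie 1.6 kcal/mol apart, and the 3-furyl member has the lower barrier.

For the 3-furyl member the barrier at B3LYP-D3(BJ)/def2-SVP is 19.6 kcal/mol, for the 3-methoxyphenyl member it is 21.5 kcal/mol, a gap of 1.9 kcal/mol with the 3-furyl member as the lower.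

From B3LYP/def2-SVP to B3LYP-D3(BJ)/def2-SVP the 3-furyl member's barrier moves by -1.1 kcal/mol and the 3-methoxyphenyl member's by -0.8 kcal/mol; the gap between the two, counted as the 3-methoxyphenyl member's barrier less the 3-furyl member's, changes from +1.6 kcal/mol to +1.9 kcal/mol, by 0.3 kcal/mol.

For the 424 pairs counted in this class, which 368 reactions make up, by size, the median move is 0.6 kcal/mol for a barrier and 0.1 kcal/mol for a gap, and eight gaps of ten move by 0.1 kcal/mol or less; of the 86 pairs whose gap is called at B3LYP/def2-SVP, the order at B3LYP-D3(BJ)/def2-SVP is the same in 79, the reverse in none and too close to call in 7; this pair is one of those counted.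

As for a further pair of this class, the gap at B3LYP/def2-SVP stands for the gap at B3LYP-D3(BJ)/def2-SVP, give or take 0.1 kcal/mol in eight cases of ten; the barriers themselves move at least twice as far: 0.6 kcal/mol in the median against 0.1 kcal/mol; these numbers leave aside how near either level comes to the truth.

Worked on this pair: a move of 0.3 kcal/mol, beyond the allowance of 0.1 kcal/mol; the order of the two holds, with the 3-furyl member the lower at B3LYP/def2-SVP as at B3LYP-D3(BJ)/def2-SVP.

How often such an estimate holds was counted on some computed cases of the class; for further cases it may hold less often.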